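`CC(=O)[N-:6]/[N+:9](C)=[N:1]/C.C/[CH:5]=[CH:3]/CC#N`

The bonds to make are N1-C5 and N6-C3, between the labelled atoms of `CC(=O)[N-:6]/[N+:9](C)=[N:1]/C.C/[CH:5]=[CH:3]/CC#N>>CC(=O)[N:6]1[N:9](C)[N:1](C)[C@@H:5](C)[C@@H:3]1CC#N`. The step drawn here, read from left to right, is a 1,3-dipolar cycloaddition of an azimine to an alkene. On the left, `C/[N:1]=[N+:9](\C)[N-:6]C(C)=O` is the azimine, an open chain of three nitrogens. N6 carries the formal negative charge and an acetyl group. N9 carries the formal positive charge and a methyl group, and it is double-bonded to N1, which bears a methyl group of its own. The partner, `C/[CH:5]=[CH:3]/CC#N`, is an open-chain alkene with its double bond between C5 and C3. C5 bears a methyl group and one hydrogen. C3 bears one hydrogen and a cyanomethyl group, a methylene linked to the cyano group. On the right stands one neutral molecule, `CC(=O)[N:6]1[C@@H:3](CC#N)[C@H:5](C)[N:1](C)[N:9]1C`, with a saturated ring of five atoms: three nitrogens and two carbons. The two new bonds close that ring. None of the drawn bonds is gone outright: N1-N9 drops to a single bond, and C5-C3 drops to a single bond. The formal charges on N6 and N9 are gone from the product. C5 and C3 are both drawn there as stereocentres. One set of geometries, optimised at B3LYP-D3(BJ)/def2-SVP, serves both levels; all energies are electronic energies in the gas phase; a reaction energy is the difference between the separate, relaxed molecules of the two sides. For this step the calculation gives a reaction energy of -46.9 kcal/mol at M06-2X/def2-TZVP and of -49.3 kcal/mol at ωB97M-V/def2-TZVP; the shift is -2.4 kcal/mol. For this class (232 counted steps), the shift has a median of -2.1 kcal/mol, eight of ten from -2.6 kcal/mol to -1.2 kcal/mol; this step, one of those counted, lies inside that span. As to a further step of the class, its reaction energy at M06-2X/def2-TZVP less 2.1 kcal/mol stands for the one at ωB97M-V/def2-TZVP; 0.9 kcal/mol is the margin, that span's farthest reach from its median; that margin is on the change of level alone. On this step: -46.9 kcal/mol less 2.1 kcal/mol gives -49.0 kcal/mol; at ωB97M-V/def2-TZVP the calculation gives -49.3 kcal/mol, a gap of 0.3 kcal/mol, inside the margin.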